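Let us start with what is drawn on the board. In `CC(=O)N[c:8]1o[cH:5][cH:7][cH:4]1` we have a furan ring of five atoms: C8 carries the nitrogen of the acetamido group and is bonded to the ring oxygen, and C5, the other carbon on that oxygen, carries a hydrogen. In `COC(=O)C[CH:3]=[O:9]` the aldehyde carbon C3 is double-bonded to O9 and carries a methylene group, which leads on to the methyl ester. We write the step as `CC(=O)N[c:8]1o[cH:5][cH:7][cH:4]1.COC(=O)C[CH:3]=[O:9]>>COC(=O)C[C@@H:3]1[C@:8]2(NC(C)=O)O[C@@H:5]([CH:7]=[CH:4]2)[O:9]1`. The step drawn here, read from left to right, is a hetero-Diels-Alder reaction of a diene with a heterodienophile. Two bonds form, C8-C3 and C5-O9. C4-C7 rises to a double bond. C8-C4 drops to a single bond, C7-C5 drops to a single bond, and C3-O9 drops to a single bond. At the saddle point the reacting atoms form a ring of six atoms, and its shape is exo.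

Two questions go on the board. How high is this saddle point? And what does each level of theory give for it, and for the reaction energy?

The level is B3LYP-D3(BJ)/def2-SVP in the gas phase, the energies are given in electronic energy and a barrier is counted from the separated molecules, unless something else is named. The saddle point and the minima on both sides were optimised at B3LYP-D3(BJ)/def2-SVP, and each of the other levels we take up is a single point on those structures. For the step itself, the calculation gives a 16.5 kcal/mol barrier in electronic energy above the separated molecules at B3LYP-D3(BJ)/def2-SVP in the gas phase. Between the two sides we read a reaction energy of -0.9 kcal/mol in electronic energy between the separate, relaxed molecules of the two sides at B3LYP-D3(BJ)/def2-SVP in the gas phase.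

We take the functionals in turn, beginning with B3LYP/def2-SVP, which has the same basis set. Here the step has a 26.2 kcal/mol barrier in electronic energy above the separated molecules at B3LYP/def2-SVP//B3LYP-D3(BJ)/def2-SVP in the gas phase. With B3LYP-D3(BJ)/def2-SVP as the reference, B3LYP/def2-SVP//B3LYP-D3(BJ)/def2-SVP gives a barrier, counted from the separated molecules, that is 9.7 kcal/mol higher, in electronic energy in the gas phase. The two sides stand at a reaction energy of 8.9 kcal/mol in electronic energy between the separate, relaxed molecules of the two sides at B3LYP/def2-SVP//B3LYP-D3(BJ)/def2-SVP in the gas phase.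

Now we change the basis set, starting with B3LYP-D3(BJ)/6-31G(d). This single point yields a 15.4 kcal/mol barrier in electronic energy above the separated molecules at B3LYP-D3(BJ)/6-31G(d)//B3LYP-D3(BJ)/def2-SVP in the gas phase. With B3LYP-D3(BJ)/def2-SVP as the reference, B3LYP-D3(BJ)/6-31G(d)//B3LYP-D3(BJ)/def2-SVP gives a barrier, counted from the separated molecules, that is 1.1 kcal/mol lower, in electronic energy in the gas phase. For the two sides we write down a reaction energy of -2.8 kcal/mol in electronic energy between the separate, relaxed molecules of the two sides at B3LYP-D3(BJ)/6-31G(d)//B3LYP-D3(BJ)/def2-SVP in the gas phase.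

The next basis set brings us to B3LYP-D3(BJ)/def2-TZVP. On the same structures we find a 22.3 kcal/mol barrier in electronic energy above the separated molecules at B3LYP-D3(BJ)/def2-TZVP//B3LYP-D3(BJ)/def2-SVP in the gas phase. With B3LYP-D3(BJ)/def2-SVP as the reference, B3LYP-D3(BJ)/def2-TZVP//B3LYP-D3(BJ)/def2-SVP gives a barrier, counted from the separated molecules, that is 5.8 kcal/mol higher, in electronic energy in the gas phase. The two sides come out with a reaction energy of 5.8 kcal/mol in electronic energy between the separate, relaxed molecules of the two sides at B3LYP-D3(BJ)/def2-TZVP//B3LYP-D3(BJ)/def2-SVP in the gas phase.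

One level remains on our board, ωB97X-D/def2-TZVP. Its single point on the two sides gives a reaction energy of 1.1 kcal/mol in electronic energy between the separate, relaxed molecules of the two sides at ωB97X-D/def2-TZVP//B3LYP-D3(BJ)/def2-SVP in the gas phase. For the saddle point we have a 23.6 kcal/mol barrier in electronic energy above the separated molecules at ωB97X-D/def2-TZVP//B3LYP-D3(BJ)/def2-SVP in the gas phase. With B3LYP-D3(BJ)/def2-SVP as the reference, ωB97X-D/def2-TZVP//B3LYP-D3(BJ)/def2-SVP gives a barrier, counted from the separated molecules, that is 7.1 kcal/mol higher, in electronic energy in the gas phase. Outside that comparison, ωB97M-V/def2-TZVP, which benchmarks usually find more accurate, gives this step a barrier of 19.7 kcal/mol and a reaction energy of -4.3 kcal/mol on the same geometries. In electronic energy the step is therefore downhill, not uphill.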